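Both paths start from one and the same molecule, `FC(F)(F)[C:2](/[CH:3]=[CH:4]\[CH:6]=[CH:1]/[CH3:11])=[CH:7]\Cl`, so let us read it together. Walk along the chain from the methyl carbon C11 and you pass C1, C6, C4, C3 and C2, and you arrive at C7. You meet three double bonds on that walk: one between C1 and C6, one between C4 and C3, one between C2 and C7. C2 carries the trifluoromethyl group, and C7 carries the chlorine.

What else do the two paths have in common? In both, the hydrogen H11 leaves the methyl carbon: H11-C11 breaks. In both, C11-C1 rises to a double bond and C6-C4 rises to a double bond. In both, C1-C6 and C4-C3 each drop to a single bond.

Where, then, is the fork? It lies in the carbon that receives H11. Here is the one-seven hydrogen shift to ZZ-triene, as drawn: `FC(F)(F)[C:2](/[CH:3]=[CH:4]\[CH:6]=[CH:1]/[CH3:11])=[CH:7]\Cl>>FC(F)(F)/[C:2](=[CH:3]/[CH:4]=[CH:6]\[CH:1]=[CH2:11])[CH2:7]Cl`. You can see that H11-C7 is the new bond. C3-C2 rises to a double bond, C2-C7 drops to a single bond, and C7 ends up holding both the former H11 and the chlorine.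

Now the rival, the one-five hydrogen shift to ZZ-triene: `FC(F)(F)C(=C\Cl)/[CH:3]=[CH:4]\[CH:6]=[CH:1]/[CH3:11]>>FC(F)(F)/C(=C\Cl)[CH2:3]/[CH:4]=[CH:6]\[CH:1]=[CH2:11]`. Here H11-C3 is the new bond, and C3 ends up as a methylene group. The double bond that carries the chlorine stays in place as drawn.

One convention before you go on: by bond order is meant the Wiberg bond order in the IAO basis, by charge the IAO charge, at B3LYP-D3(BJ)/def2-SVP. With that in hand, here is what stays open. How far has each bond to H11 come at each transition state? What charge sits on the moving hydrogen and on the carbon that receives it? How high is each barrier? And what is each reaction energy?

Follow the one-seven hydrogen shift to ZZ-triene to its transition state. H11-C11 and H11-C7 are about equally far along at the transition state of the one-seven hydrogen shift to ZZ-triene path. And the charges there? The calculation places 0.16 e on H11 at the transition state of the one-seven hydrogen shift to ZZ-triene path, beside -0.18 e on C7.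

Now take the one-five hydrogen shift to ZZ-triene and put the same two questions to it. At the transition state of the one-five hydrogen shift to ZZ-triene path, H11-C11 and H11-C3 are about equally far along. Its charges come out as 0.14 e on H11 at the transition state of the one-five hydrogen shift to ZZ-triene path, beside -0.21 e on C3. Where does each saddle point sit between its two ends? The transition state is central in both paths.

Now for the heights of those two saddle points. What follows is electronic energy at ωB97M-V/def2-TZVP on geometries from B3LYP-D3(BJ)/def2-SVP in the gas phase wherever nothing else is named, with each barrier counted from the reactant at its lowest located minimum. How high is each one, then? From the one-seven hydrogen shift to ZZ-triene path to the one-five hydrogen shift to ZZ-triene path the barrier in electronic energy above the reactant at its lowest located minimum at ωB97M-V/def2-TZVP//B3LYP-D3(BJ)/def2-SVP in the gas phase goes up by 13.2 kcal/mol, from 26.9 kcal/mol to 40.1 kcal/mol. And the verdict on the fork? The one-seven hydrogen shift to ZZ-triene path is favoured over the one-five hydrogen shift to ZZ-triene path, of the paths computed.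

What sets the two transition states apart? Put them side by side. The two paths are about the same in the mean share of their change in bond order that the two forming and breaking bonds have made, the charge on C11 and the synchronicity, all at the transition state. What differs is what you read off the drawings at the start. H11 lands on C7 in one path and on C3 in the other. The one-seven product keeps three double bonds in a row, while in the one-five product the methylene carbon C3 stands between the chlorine-bearing double bond and the other two.

What about the two products measured against the reactant? The reaction energy in electronic energy between the separate, relaxed molecules of the two sides at ωB97M-V/def2-TZVP//B3LYP-D3(BJ)/def2-SVP in the gas phase on the one-five hydrogen shift to ZZ-triene path, 2.4 kcal/mol, is higher than that on the one-seven hydrogen shift to ZZ-triene path, -4.6 kcal/mol.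

One last look, at the barriers from the method that supplied the geometries, and I leave you to hold this pair beside the earlier one: the barrier in electronic energy above the reactant at its lowest located minimum at B3LYP-D3(BJ)/def2-SVP in the gas phase on the one-five hydrogen shift to ZZ-triene path, 37.3 kcal/mol, is higher than that on the one-seven hydrogen shift to ZZ-triene path, 19.8 kcal/mol.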